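`C[C@H:4]1[CH:6]=[C:9](c2ccc(F)cc2)[CH2:1][C:5](=O)[O:2]1`

Reading the drawing for later. C4 carries a methyl group and one hydrogen, and it is the stereocentre, drawn with a defined configuration; it is bonded to the ring oxygen O2 and to the alkene carbon C6. C6 has one hydrogen and no other group. C9, the second alkene carbon, carries a phenyl ring with fluorine para to the point of attachment. C1 is a methylene between C9 and C5. C5 is the ester carbon: it has its carbonyl oxygen and is bonded to O2.

The whole reactant, `C[C@H:4]1[CH:6]=[C:9](c2ccc(F)cc2)[CH2:1][C:5](=O)[O:2]1`, is a six-membered ring of five carbons and one oxygen, with one double bond and the ester group built into the ring.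

The reaction as drawn: `C[C@H:4]1[CH:6]=[C:9](c2ccc(F)cc2)[CH2:1][C:5](=O)[O:2]1>>C/[CH:4]=[CH:6]\[C:9](c1ccc(F)cc1)=[CH2:1].O=[C:5]=[O:2]`. Two bonds break, C1-C5 and C4-O2, and the ring comes apart into two molecules. C5 leaves with both its oxygens, and O2-C5 rises to a double bond. That piece is carbon dioxide, `O=C=O`. In the remaining carbon chain, C1-C9 rises to a double bond, C6-C4 rises to a double bond, and C9-C6 drops to a single bond. The result is the diene `C=C(/C=C\C)c1ccc(F)cc1`.

Where everything ends up: C1 is the methylene terminus of the diene, with its two hydrogens. C9 is an inner diene carbon and still carries the fluorophenyl ring, with the fluorine in the same para position. C6 is the other inner carbon, with its one hydrogen. C4 is the other terminus, with its methyl group and hydrogen. C4 is now an alkene carbon and the stereocentre is gone. The double bond at C4 is drawn in the (Z) form, with the methyl group and C9 on the same side.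

55 reactions that we have computed ourselves make up a card of this reaction's class: each, as drawn, a retro-hetero-Diels-Alder loss of carbon dioxide from a 3,6-dihydro-2-pyranone to a diene, each with a path that joins its two ends; all of them are computed here along the path that forms the new stereogenic double bond in the (Z) form, and start from a 3,6-dihydro-2-pyranone with groups at position 6 and on the double bond; the same holds of this reaction, which is not one of them. The level is ωB97M-V/def2-TZVP//B3LYP-D3(BJ)/def2-SVP in the gas phase, the energies are electronic, and a barrier counts from the minimum at the reactant end of the path. The card's barriers have a median of 46.4 kcal/mol, which is the card's estimate for this reaction; eight of ten lie between 42.1 kcal/mol and 50.2 kcal/mol. With each member left out in turn, the median of the others misses its barrier by 2.9 kcal/mol on the mean and comes within two kcal/mol for 31% of them. For this reaction the calculation gives a barrier of 48.4 kcal/mol. That lies inside the span of the card's middle eight tenths. The estimate missed by 2.0 kcal/mol, too low; that is smaller than the card's mean error of 2.9 kcal/mol. At the saddle point, for C1-C5 eight of ten of the card's reactions have 1.72 Å to 1.79 Å; their median, the estimate, is 1.76 Å, and the calculation gives 1.75 Å, 0.01 Å from it; for C4-O2 eight of ten of the card's reactions have 2.19 Å to 2.29 Å; their median, the estimate, is 2.25 Å, and the calculation gives 2.28 Å, 0.03 Å from it. By how far its bonds have changed, this is a central transition state.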